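What has to be known first is what is drawn: `N#Cc1cccc([C:7]2=[CH:5][CH2:8][S:10](=O)(=O)[CH2:6][CH:2]=[CH:3]2)c1>>N#Cc1cccc(/[C:7]([CH:5]=[CH2:8])=[CH:3]/[CH:2]=[CH2:6])c1.O=[S:10]=O`. The forecaster's first thought was that S10 should depart with both its oxygens and that C6-S10 and C8-S10 should break in a single transition state. The step drawn here, read from left to right, is a cheletropic loss of sulfur dioxide from a 2,7-dihydrothiepine 1,1-dioxide to a hexa-1,3,5-triene whose middle double bond is cis along the chain.

What do the structures themselves fix? The ring has seven atoms: S10, C8, C5, C7, C3, C2 and C6. S10 carries two oxygens and is joined to the two methylene carbons C8 and C6. C7 carries the aryl ring with its cyano group. C5-C7 is a double bond, and so is C3-C2. Two bonds break, C8-S10 and C6-S10. In the open chain C8-C5, C7-C3 and C2-C6 rise to double bonds, while C5-C7 and C3-C2 drop to single bonds. What the drawing leaves open is what the passage costs, how long the two bonds are at the top of the path, and where on the path that top lies.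

How high should the barrier be? The forecaster reasoned that a ring of this size and an allowed electron count would let the bonds loosen with less distortion. From this it inferred a figure for the barrier.

Should the two bonds stretch alike? C8 stands next to C5-C7, and C7 bears the aryl ring. C6 stands next to C3-C2, which bears no such ring. The forecaster argued that loosening C8-S10 would create an allyl-type fragment that the aryl ring could delocalize further. It expected no such help at C6. It reasoned that C8-S10 should be the longer of the two bonds at the transition state.

Where on the path should that structure stand? The forecaster judged that both bonds would be stretched but not severed and that the triene would not yet be planar. It reasoned that the transition state should stand in the middle of the path.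

Now to the calculation, one question at a time. Is there a true saddle point between the two sides? The search ends on a structure with a single imaginary frequency of 248i cm-1, and the path has a single stage.

What does it cost to get there? Energies are given in enthalpy at PBE0-D3(BJ)/def2-TZVP//B3LYP-D3(BJ)/def2-SVP in the gas phase, unless something else is named, and a barrier is counted from the reactant at its lowest located minimum. The climb comes out as a 31.9 kcal/mol barrier in enthalpy above the reactant at its lowest located minimum at PBE0-D3(BJ)/def2-TZVP//B3LYP-D3(BJ)/def2-SVP in the gas phase. The blind forecast of 26.0 kcal/mol for the barrier in enthalpy above the reactant at its lowest located minimum at PBE0-D3(BJ)/def2-TZVP//B3LYP-D3(BJ)/def2-SVP in the gas phase was 5.9 kcal/mol too low. Between the two sides of the step the calculation has a 25.4 kcal/mol reaction energy in enthalpy between the separate, relaxed molecules of the two sides at PBE0-D3(BJ)/def2-TZVP//B3LYP-D3(BJ)/def2-SVP in the gas phase.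

How far must carbon and sulfur separate? The path opens with C8-S10 measuring 1.85 Å at the reactant end of the path and C6-S10 measuring 1.85 Å. Next comes C8-S10 measuring 2.52 Å at the transition state. The forecast of 2.50 Å for C8-S10 was 0.02 Å too short, which counts as a hit. On the other side of S10 stands C6-S10 measuring 2.26 Å. The forecast of 2.30 Å for C6-S10 was 0.04 Å too long, which counts as a hit.

A distance says only so much, and a sceptic wants a second measure. Here by bond order is meant the Wiberg bond order in the IAO basis, by charge the IAO charge, at B3LYP-D3(BJ)/def2-SVP. What happens on the departing sulfur? The path opens with a charge of 1.91 e on S10 at the reactant end of the path and goes on to a charge of 1.47 e on S10 at the transition state. One carbon end has a charge of -0.44 e on C8 at the reactant end of the path and then a charge of -0.29 e on C8 at the transition state. The other has a charge of -0.44 e on C6 at the reactant end of the path and then a charge of -0.34 e on C6 at the transition state.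

And the carbon chain? The three bonds that end double appear as C8-C5 with a bond order of 1.60, C7-C3 with a bond order of 1.44 and C2-C6 with a bond order of 1.45. The two that end single appear as C5-C7 with a bond order of 1.25 and C3-C2 with a bond order of 1.37.

What remains of the bonds to sulfur? The calculation has C8-S10 with a bond order of 0.19 and C6-S10 with a bond order of 0.33. Which of them carries the motion across the top? C8-S10 makes up 36% of the stretching of the two breaking bonds in the imaginary mode, and C6-S10 makes up 64% of the stretching of the two breaking bonds in the imaginary mode. The step carries a synchronicity of 0.87 at the transition state.

The last question is how far along the path this structure stands. C8-S10 has covered 73% of the way to its product bond order at the transition state, and C6-S10 has covered 57% of the way to its product bond order. C8-S10 is further along than C6-S10 at the transition state. The two breaking bonds have made 65% of their change in bond order on average at the transition state. The blind forecast that the transition state would be central does not hold: the transition state is late. For steps of this kind the more reliable ωB97M-V/def2-TZVP puts the reaction energy about 7 kcal/mol lower than PBE0-D3(BJ)/def2-TZVP does, which would make it about +18 kcal/mol in enthalpy for this step.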